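Look first at what sits on the reacting atoms. The ring of `CO[c:6]1[cH:8][cH:2]o[cH:4]1` has five atoms, one of them oxygen; C2 and C4 flank that oxygen, and C6 bears a methoxy group. In `[CH2:1]=[CH:7]C(=O)NC` the methylene end is C1, and C7 carries the amide carbonyl. What has to happen? C2-C1 forms and C4-C7 forms, C8-C6 rises to a double bond, C1-C7, C2-C8 and C4-C6 drop to single bonds, and the product is `CNC(=O)[C@@H]1C[C@H]2C=C(OC)[C@@H]1O2`, with the ring oxygen as a bridge. The reacting atoms form a ring of six atoms at the exo saddle point.

How high would you put the climb from the drawings alone? The forecaster reasoned that the ring oxygen and the methoxy group push up the filled frontier orbital of the ring, while the amide carbonyl was thought to pull down the empty orbital of the alkene. It reasoned that the methoxy group enriches C4 above all, and that joining C4 to C7 should leave the better orbital match unused and cost something. The forecaster argued that the ring must give up its cyclic stabilisation on the way. For the reaction energy it expected the gain from the new sigma bonds to be partly eaten up by that same loss and by the tension of the bicyclic frame.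

Before any energy, the convention: the level is ωB97M-V/def2-TZVP//B3LYP-D3(BJ)/def2-SVP in the gas phase and the energies are given in electronic energy, unless something else is named; a barrier is counted from the separated molecules. The saddle point stands at a barrier of 19.0 kcal/mol in electronic energy above the separated molecules at ωB97M-V/def2-TZVP//B3LYP-D3(BJ)/def2-SVP in the gas phase. On that height, the blind forecast of 22.0 kcal/mol for the barrier in electronic energy above the separated molecules at ωB97M-V/def2-TZVP//B3LYP-D3(BJ)/def2-SVP in the gas phase came out 3.0 kcal/mol too high. The blind forecast of -13.0 kcal/mol for the reaction energy in electronic energy between the separate, relaxed molecules of the two sides at ωB97M-V/def2-TZVP//B3LYP-D3(BJ)/def2-SVP in the gas phase came out 9.1 kcal/mol too high.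

Is that the only number you can quote for this saddle point? Walk through the kinds of energy. With the vibrational ground level included you have a barrier of 20.3 kcal/mol in electronic energy with zero-point energy above the separated molecules at ωB97M-V/def2-TZVP//B3LYP-D3(BJ)/def2-SVP in the gas phase. Next comes a barrier of 19.7 kcal/mol in enthalpy above the separated molecules at ωB97M-V/def2-TZVP//B3LYP-D3(BJ)/def2-SVP in the gas phase. Then you meet a barrier of 33.4 kcal/mol in free energy (harmonic, 1 atm) above the separated molecules at ωB97M-V/def2-TZVP//B3LYP-D3(BJ)/def2-SVP in the gas phase. What is the treatment of low modes after Grimme? Each vibration's entropy is placed between that of a harmonic oscillator and that of a free rotor, closer to the rotor the softer the vibration, while zero-point energy and enthalpy stay harmonic. Treated that way, the step has a barrier of 34.0 kcal/mol in free energy (low modes after Grimme, 1 atm) above the separated molecules at ωB97M-V/def2-TZVP//B3LYP-D3(BJ)/def2-SVP in the gas phase. Changing the standard state as well leaves a barrier of 32.1 kcal/mol in free energy (low modes after Grimme, 1 M) above the separated molecules at ωB97M-V/def2-TZVP//B3LYP-D3(BJ)/def2-SVP in the gas phase.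

And other levels on the same structures? Side by side, on the geometries optimised at B3LYP-D3(BJ)/def2-SVP, the saddle point's and those of the minima on both sides, the barrier in electronic energy above the separated molecules in the gas phase comes to 15.5 kcal/mol at B3LYP-D3(BJ)/def2-SVP, 14.7 kcal/mol at B3LYP-D3(BJ)/6-31G(d), 19.1 kcal/mol at M06-2X/def2-TZVP, 17.4 kcal/mol at ωB97X-D/def2-SVP and 19.0 kcal/mol at ωB97M-V/def2-TZVP. Against the geometry's own level: set against B3LYP-D3(BJ)/def2-SVP, B3LYP-D3(BJ)/6-31G(d)//B3LYP-D3(BJ)/def2-SVP moves the barrier, counted from the separated molecules, by 0.8 kcal/mol, which counts as about the same, both in electronic energy in the gas phase. Set against B3LYP-D3(BJ)/def2-SVP, ωB97X-D/def2-SVP//B3LYP-D3(BJ)/def2-SVP raises the barrier, counted from the separated molecules, by 1.9 kcal/mol, both in electronic energy in the gas phase. Set against B3LYP-D3(BJ)/def2-SVP, M06-2X/def2-TZVP//B3LYP-D3(BJ)/def2-SVP raises the barrier, counted from the separated molecules, by 3.6 kcal/mol, both in electronic energy in the gas phase.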